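How high is the barrier of this step, and what exactly does that one number mean?

Start with what is drawn: `Cl[C:8]1=[CH:6]C[CH:9]=[CH:2]1.CCC/[CH:7]=[N:5]/C>>CCC[C@@H:7]1[C@H:6]2C[C@H:9]([CH:2]=[C:8]2Cl)[N:5]1C`. A chlorine sits on C8, between C6 and C2, in a five-membered ring. C6 and C9 are the ends of the diene, and a methylene group links them. On the other partner, C7 bears a propyl group and N5 bears a methyl group. C6-C7 forms, and C9-N5 forms. C7-N5 drops to a single bond, C6-C8 drops to a single bond, C2-C9 drops to a single bond, and C8-C2 rises to a double bond. The reacting atoms form a ring of six atoms at the transition state, which is endo with the propyl group as reference.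

The step drawn here, read from left to right, is a hetero-Diels-Alder reaction of a diene with a heterodienophile.

A blind forecaster reasoned that an imine with only alkyl groups would be a sluggish partner. The forecaster argued that a cyclic diene locked in its reactive shape should keep the barrier in check. This poor dienophile was expected to set the barrier. The forecaster thought that trading two pi bonds for two sigma bonds should release energy. The forecaster reasoned that the new carbon-nitrogen sigma bond would be weaker than a carbon-carbon bond.

Any energy needs a convention: the level is ωB97M-V/def2-TZVP//B3LYP-D3(BJ)/def2-SVP in the gas phase, the energies are given in electronic energy and a barrier is counted from the separated molecules, unless something else is named. The saddle point then stands at a barrier of 26.1 kcal/mol at ωB97M-V/def2-TZVP//B3LYP-D3(BJ)/def2-SVP in the gas phase, in electronic energy, above the separated molecules. On the height of that saddle point, the blind forecast of 28.0 kcal/mol for the barrier in electronic energy above the separated molecules at ωB97M-V/def2-TZVP//B3LYP-D3(BJ)/def2-SVP in the gas phase was 1.9 kcal/mol too high, which counts as a hit.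

Now go through the kinds of energy. Next comes a barrier of 28.0 kcal/mol at ωB97M-V/def2-TZVP//B3LYP-D3(BJ)/def2-SVP in the gas phase, in electronic energy with zero-point energy, above the separated molecules. Enthalpy brings a barrier of 27.2 kcal/mol at ωB97M-V/def2-TZVP//B3LYP-D3(BJ)/def2-SVP in the gas phase, in enthalpy, above the separated molecules.

The free energy of activation is the difference in free energy between the transition state and the separated molecules, the quantity that enters a rate expression.

Here the calculation arrives at a barrier of 41.5 kcal/mol at ωB97M-V/def2-TZVP//B3LYP-D3(BJ)/def2-SVP in the gas phase, in free energy (harmonic, 1 atm), above the separated molecules. The treatment of the low modes gives a barrier of 42.0 kcal/mol at ωB97M-V/def2-TZVP//B3LYP-D3(BJ)/def2-SVP in the gas phase, in free energy (low modes after Grimme, 1 atm), above the separated molecules. The other standard state gives a barrier of 40.1 kcal/mol at ωB97M-V/def2-TZVP//B3LYP-D3(BJ)/def2-SVP in the gas phase, in free energy (low modes after Grimme, 1 M), above the separated molecules.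

Now keep the geometries and vary the level. Level after level on the same structures (the saddle point and the minima on both sides, from B3LYP-D3(BJ)/def2-SVP), the barrier in electronic energy above the separated molecules in the gas phase reads 21.5 kcal/mol at B3LYP-D3(BJ)/def2-SVP, 22.8 kcal/mol at M06-2X/6-31G(d), 18.9 kcal/mol at PBE0-D3(BJ)/def2-SVP, 24.9 kcal/mol at ωB97X-D/def2-SVP and 26.1 kcal/mol at ωB97M-V/def2-TZVP.

Last come the solvent shifts. In the first case, at B3LYP-D3(BJ)/def2-SVP, in electronic energy, the SMD (solvation model based on density) continuum model of toluene in place of the gas phase raises the barrier, counted from the separated molecules, by 1.6 kcal/mol. In the second, at B3LYP-D3(BJ)/def2-SVP, in electronic energy, the SMD (solvation model based on density) continuum model of acetonitrile in place of the gas phase raises the barrier, counted from the separated molecules, by 1.5 kcal/mol.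

And where does the step lead? The path has a reaction energy of -13.0 kcal/mol at ωB97M-V/def2-TZVP//B3LYP-D3(BJ)/def2-SVP in the gas phase, in electronic energy, between the minima at the two ends of the path. The step also shows a reaction energy of -17.3 kcal/mol at ωB97M-V/def2-TZVP//B3LYP-D3(BJ)/def2-SVP in the gas phase, in electronic energy, between the separate, relaxed molecules of the two sides. As to that last quantity, the blind forecast of -17.0 kcal/mol for the reaction energy in electronic energy between the separate, relaxed molecules of the two sides at ωB97M-V/def2-TZVP//B3LYP-D3(BJ)/def2-SVP in the gas phase was 0.3 kcal/mol too high, which counts as a hit.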